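`C/[N:5]=[N+:7](\C)[N-:6]C(=O)C(F)(F)F.C1[CH:2]=[CH:3]1>>C[N:5]1[N:7](C)[N:6](C(=O)C(F)(F)F)[C@@H:3]2C[C@H:2]12`

`C/[N:5]=[N+:7](\C)[N-:6]C.C1[CH:2]=[CH:3]1>>C[N:5]1[N:7](C)[N:6](C)[C@H:3]2C[C@@H:2]12`

The pair shown is made of two reactions of a single class: from left to right as drawn, a 1,3-dipolar cycloaddition of an azimine to an alkene each time.

The single change between the two structures is the group on N6: the trifluoroacetyl member carries a trifluoroacetyl group on that nitrogen, the methyl member a methyl group. In each member the left-hand side holds two separate molecules. One is an azimine, an open chain of three nitrogens in the order N5, N7, N6, with a double bond N5-N7, a formal positive charge on N7 and a formal negative charge on N6. The other is cyclopropene, whose double bond C2-C3 lies in a three-membered ring closed by a methylene carbon. The right-hand side holds one molecule with two rings that share C2-C3: a five-membered ring of N5, N7, N6, C3 and C2, and the three-membered carbon ring. Two bonds form in both reactions, N5-C2 and N6-C3. N5-N7 drops to a single bond, C2-C3 drops to a single bond, and the formal charges are gone. The changed group stands directly on N6, an atom with a new bond to carbon: on the left-hand side at the negatively charged end of the chain, on the right-hand side on a ring nitrogen bonded to N7 and C3.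

Right-hand side less left-hand side, taken between the separate, relaxed molecules of the two sides: that is either member's reaction energy; two reaction energies within 1.0 kcal/mol of each other are too close to call; otherwise the more negative one is named as the lower; what is compared throughout is the reaction energy at B3LYP-D3(BJ)/def2-SVP in the gas phase; the structures of reactants and products were optimised once, at B3LYP-D3(BJ)/def2-SVP, and their harmonic frequencies come from that level too; in the zero-point-corrected energy each molecule's electronic energy is raised by the zero-point energy of its harmonic vibrations. The reaction energies in electronic energy are -64.1 kcal/mol (the trifluoroacetyl member) and -56.5 kcal/mol (the methyl member): the trifluoroacetyl member is lower in reaction energy by 7.6 kcal/mol. In the zero-point-corrected energy the trifluoroacetyl member shows a reaction energy of -59.1 kcal/mol, the methyl member one of -51.5 kcal/mol: a difference of 7.6 kcal/mol, and the trifluoroacetyl member lies lower. The difference, the methyl member's reaction energy less the trifluoroacetyl member's, is what a formal exchange would cost or give: the methyl member's reaction forwards together with the trifluoroacetyl member's backwards. The trifluoroacetyl member's reaction energy shifts by +5.0 kcal/mol between electronic energy and the zero-point-corrected energy; the methyl member's shifts by +5.0 kcal/mol; the difference is +7.6 kcal/mol both times: unchanged to the tenth. For 289 pairs from 214 reactions of the class, one reaction energy shifts by 4.7 kcal/mol and a pair's difference by 0.2 kcal/mol (median sizes); in eight pairs out of ten the difference changes by 0.5 kcal/mol at most; of 224 pairs with a lower member in electronic energy, that member is still the lower in the zero-point-corrected energy in 217, the other one in none, and the call is too close in 7; that count includes this pair. In the case of one more pair from this class, take the difference in the zero-point-corrected energy to be its value in electronic energy: within 0.5 kcal/mol of that value eight times out of ten; of the 224 ranked pairs the ranking survives in 217; single reaction energies are shifted at least twice as much, 4.7 kcal/mol against 0.2 kcal/mol in the median; what is measured is the change of the kind of energy, not the error of the harmonic treatment. The rule holds exactly here: the difference is the same to the tenth at both settings; in electronic energy as in the zero-point-corrected energy, the lower reaction energy belongs to the trifluoroacetyl member.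

How often such an estimate holds was counted on some computed cases of the class; for further cases it may hold less often.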